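`[Pd:3]([C@@H:4]([CH2:1]c1c(=O)[nH]c(n(c1)[C@@H]1O[C@H](C(=O)OC)[C@@H](O)C1)=O)C(OC)=O)([Cl:6])<-[P:5](C1CCCCC1)(c1c(-c2c(cccc2OC)OC)cccc1)C1CCCCC1`

Start with what stays put: Pd3-P5 and Pd3-Cl6 are there on both sides of this step, and the uracil ring, the sugar ring on it and each methyl ester all come through unchanged. Here is the step: `[Pd:3]([C@@H:4]([CH2:1]c1c(=O)[nH]c(n(c1)[C@@H]1O[C@H](C(=O)OC)[C@@H](O)C1)=O)C(OC)=O)([Cl:6])<-[P:5](C1CCCCC1)(c1c(-c2c(cccc2OC)OC)cccc1)C1CCCCC1>>[PdH:3]<-1([Cl:6])(<-[P:5](C2CCCCC2)(C2CCCCC2)c2c(cccc2)-c2c(OC)cccc2OC)<-[CH:4](C(=O)OC)=[CH:1]1c1c([nH]c(=O)n(c1)[C@@H]1O[C@@H]([C@@H](O)C1)C(=O)OC)=O`. The step is the loss of a beta hydrogen from a palladium alkyl to the metal. In the starting complex Pd3 bears a dimethoxybiphenylyl dicyclohexylphosphine and chloride. The source of both energies and geometries is a neural network potential named OrbMol v2. How do you read the marks around the metal? An arrow shows a ligand atom that lends electrons to the metal, and arrows from neighbouring carbons stand for one side-on hold. Now read the left side as a chain: Pd3-C4 comes first, C4 carries a methyl ester, C4-C1 leads onward, and C1 carries H1 and the uracil ring. Which atoms move? By the drawing, Pd3-H1 forms, and C1-H1 breaks; C1 joins Pd3 as part of the bound alkene. What does the drawing leave open? Take the start first. The drawing leaves it out, but at the start H1 and C1 are already held by Pd3, an agostic contact. And where do the groups on the metal stand? On Pd3, C4 lies opposite P5 at the start and the former H1 opposite Cl6 at the end; forms with the ligands rearranged were not examined. How does the new alkene lie? At the end the two groups on the bound alkene stand on opposite sides of the double bond.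

Now let the three points speak, beginning with the atom in motion. Where does the hydrogen go? In the reactant form C1-H1 is 1.23 Å, at the saddle point 1.69 Å, and Pd3-H1 passes from 1.55 Å in the transition structure to 1.52 Å in the product form. What happens along the carbon chain? Pd3-C1 is 2.29 Å in the reactant form and 2.25 Å at the saddle point. Pd3-C4 goes from 2.04 Å in the reactant form to 2.15 Å in the transition structure and to 2.32 Å in the product form. C4-C1 moves from 1.47 Å in the reactant form to 1.41 Å at the saddle point and to 1.36 Å in the product form. Take the atoms that stayed on the metal all along. Pd3-P5 is 2.35 Å in the transition state, against 2.40 Å in the reactant form and 2.28 Å in the product form. Pd3-Cl6 is 2.32 Å in the reactant form, 2.38 Å at the transition state and 2.42 Å in the product form.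

Turn now to the energies. How were they obtained? OrbMol v2 aims to copy ωB97M-V/def2-TZVPD; a small network taught at that level on similar steps corrected the electronic energies. Keep this in view: the electronic energies hold no zero-point energy, while a hydrogen moves in this step. Values are gas-phase electronic energy, counted from the starting form. From there you face a climb of 3.0 kcal/mol to the saddle point. A single initial conformer lies behind the barrier. Where do you finish? End minus start is 0.2 kcal/mol, too little to call one the lower. How far can you lean on these figures? One barrier of the step, forward or back, is near the error of the method. And the rest of the cycle? Just this step of the cycle was calculated.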